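`COC(=O)[CH:6]=[N+:1]=[N-:7].c1coc(C[C:5]#[CH:9])n1>>COC(=O)[C@H:6]1[N:1]=[N:7][C:5](Cc2ncco2)=[CH:9]1`

`COC(=O)[CH:6]=[N+:1]=[N-:7].c1cc(C[C:5]#[CH:9])co1>>COC(=O)[C@@H:6]1[N:1]=[N:7][C:5](Cc2ccoc2)=[CH:9]1`

The pair shown is made of two reactions of a single class: from left to right as drawn, a 1,3-dipolar cycloaddition of a diazo compound to an alkyne each time.

The oxazol-2-yl member and the 3-furyl member differ in one group, the ring on the alkyne partner: an oxazol-2-yl group in the first, a 3-furyl group in the second. On the left of each arrow stand two molecules. One is the same diazo ester in both: C6 carries a hydrogen and the methyl ester group and is double-bonded to N1, and N1 is double-bonded to N7, with a plus charge on N1 and a minus charge on N7. The other is a terminal alkyne with C5 triple-bonded to C9; C9 carries a hydrogen and C5 a methylene carbon. On the right stands one molecule, with a five-membered ring of C6, N1, N7, C5 and C9. Two new bonds are there in both members: C6-C9 forms and N7-C5 forms. C6-N1 drops to a single bond, and C9-C5 drops to a double bond. The formal charges on N1 and N7 are gone. The changed group sits further off from these atoms on both sides: it is attached to the methylene carbon, and that carbon is attached to C5, in the alkyne on the left and in the new ring on the right. The oxazol-2-yl group is attached through the carbon between its ring oxygen and ring nitrogen, the 3-furyl group through a carbon with one ring carbon between it and the ring oxygen.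

Lower means further towards the negative; at 1.0 kcal/mol or less apart, two reaction energies are too close to call; the structures of reactants and products were optimised once, at B3LYP-D3(BJ)/def2-SVP, and both levels use them; what is compared throughout is the electronic reaction energy in the gas phase; right-hand side less left-hand side, taken between the separate, relaxed molecules of the two sides: that is either member's reaction energy.

Taken at B3LYP/def2-SVP, the reaction energy is -42.0 kcal/mol in the oxazol-2-yl member's case and -40.1 kcal/mol in the 3-furyl member's; the oxazol-2-yl member's reaction energy is the lower of the two, by 1.9 kcal/mol.

For the reaction energy at B3LYP-D3(BJ)/def2-SVP the calculation returns -48.2 kcal/mol for the oxazol-2-yl member and -47.3 kcal/mol for the 3-furyl member: too close to call, the difference being 0.9 kcal/mol.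

The difference, the 3-furyl member's reaction energy less the oxazol-2-yl member's, is itself a reaction energy: that of a formal exchange, the 3-furyl member's reaction run forwards and the oxazol-2-yl member's run backwards.

The step from B3LYP/def2-SVP to B3LYP-D3(BJ)/def2-SVP changes the reaction energy of the oxazol-2-yl member by -6.2 kcal/mol and that of the 3-furyl member by -7.2 kcal/mol; the difference reads +1.9 kcal/mol at B3LYP/def2-SVP and +0.9 kcal/mol at B3LYP-D3(BJ)/def2-SVP and so changes by 1.0 kcal/mol.

For 329 pairs from 315 reactions of the class, this change of level shifts a reaction energy by 6.8 kcal/mol and the difference within a pair by 0.7 kcal/mol, median sizes; in eight pairs out of ten the difference changes by at most 1.7 kcal/mol; a lower member can be named at B3LYP/def2-SVP in 241 pairs: at B3LYP-D3(BJ)/def2-SVP the same member is lower in 218, the other in 5, and the call is too close in 18; this pair was itself counted.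

In the case of one more pair from this class, take the difference at B3LYP-D3(BJ)/def2-SVP to be its value at B3LYP/def2-SVP: within 1.7 kcal/mol of that value eight times out of ten; the lower member stays the lower in 218 of 241 pairs that can be ranked; one reaction energy alone shifts by 6.8 kcal/mol in the median, at least double the 0.7 kcal/mol of a difference; agreement between the two settings is counted; the accuracy of either level is a separate matter.

Carried over unchanged, this pair's difference would be off by 1.0 kcal/mol, within the 1.7 kcal/mol allowed; at B3LYP/def2-SVP the lower reaction energy belongs to the oxazol-2-yl member; at B3LYP-D3(BJ)/def2-SVP the call is too close.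

How often such an estimate holds was counted on some computed cases of the class; for further cases it may hold less often.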